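What is the barrier of the step `[CH2:3]=[N+:9]=[N-:1].O=C(C(F)(F)F)[C:4]1=[CH:6]CCC1>>O=C(C(F)(F)F)[C@:4]12CCC[C@H:6]1[N:1]=[N:9][CH2:3]2`, and how does its value depend on the starting point of the count, on the level of theory and on the medium?

On C4 of `O=C([C:4]1=[CH:6]CCC1)C(F)(F)F` sits the trifluoroacetyl group. C4 is double-bonded to C6, which bears one hydrogen, and both atoms belong to a ring of five carbons. The other partner, `[CH2:3]=[N+:9]=[N-:1]`, has C3 as its methylene end, bound to the central N9, and N1 is its terminal nitrogen. As drawn, from left to right, this step is a 1,3-dipolar cycloaddition of a diazo compound to an alkene. C3-C4 forms, N1-C6 forms, C3-N9 drops to a single bond and C4-C6 drops to a single bond. The transition state has the reacting atoms in a ring of five and is s-cis, with the oxygen of the carbonyl group on C4 on the same side of its bond to C4 as C4-C6.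

The forecaster reasoned that the ketone and its trifluoromethyl group would lower the empty orbital of the alkene and make the step fast. It expected a cost from forming a quaternary carbon at C4 and a fused bicycle. The barrier should then lie beneath that of a plain unactivated alkene with the same partner. The forecaster expected the reaction to release energy, since two pi bonds would be traded for two sigma bonds.

What follows is electronic energy at ωB97M-V/def2-TZVP on geometries from B3LYP-D3(BJ)/def2-SVP in the gas phase, with each barrier counted from the separated molecules, wherever nothing else is named. The calculation gives a barrier of 13.1 kcal/mol at ωB97M-V/def2-TZVP//B3LYP-D3(BJ)/def2-SVP in the gas phase, in electronic energy, above the separated molecules. The blind forecast of 13.0 kcal/mol for the barrier in electronic energy above the separated molecules at ωB97M-V/def2-TZVP//B3LYP-D3(BJ)/def2-SVP in the gas phase was 0.1 kcal/mol too low, which counts as a hit.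

The partners can also be followed from the complex that they form. Starting there, the path has a barrier of 16.5 kcal/mol at ωB97M-V/def2-TZVP//B3LYP-D3(BJ)/def2-SVP in the gas phase, in electronic energy, above the complex of the two partners. The distance between the two starting points comes next. Counted from the complex of the two partners the barrier in electronic energy at B3LYP-D3(BJ)/def2-SVP in the gas phase is 5.9 kcal/mol higher than counted from the separated molecules. The depth of the complex is no sharp number here: in a double-zeta basis close partners borrow each other's basis functions, and that lowers both the complex and the transition state by a few kcal/mol against the separated molecules.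

Now the level of theory, with the structures held fixed. The barrier in electronic energy above the separated molecules in the gas phase, always with the saddle point and the minima on both sides as optimised at B3LYP-D3(BJ)/def2-SVP, comes to 8.9 kcal/mol at B3LYP-D3(BJ)/def2-SVP, 7.4 kcal/mol at B3LYP-D3(BJ)/6-31G(d), 11.5 kcal/mol at M06-2X/6-311+G(d,p), 13.0 kcal/mol at ωB97X-D/6-311+G(d,p) and 13.1 kcal/mol at ωB97M-V/def2-TZVP. Each of three changes can be set against the level of the geometries. In electronic energy in the gas phase, the change from B3LYP-D3(BJ)/def2-SVP to B3LYP-D3(BJ)/6-31G(d)//B3LYP-D3(BJ)/def2-SVP lowers the barrier, counted from the separated molecules, by 1.5 kcal/mol. In electronic energy in the gas phase, the change from B3LYP-D3(BJ)/def2-SVP to M06-2X/6-311+G(d,p)//B3LYP-D3(BJ)/def2-SVP raises the barrier, counted from the separated molecules, by 2.6 kcal/mol. In electronic energy in the gas phase, the change from B3LYP-D3(BJ)/def2-SVP to ωB97X-D/6-311+G(d,p)//B3LYP-D3(BJ)/def2-SVP raises the barrier, counted from the separated molecules, by 4.1 kcal/mol.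

Solvent comes last. The barrier, counted from the separated molecules, moves by 0.3 kcal/mol on the way from the gas phase into a conductor-like polarizable continuum model of acetonitrile, at B3LYP-D3(BJ)/def2-SVP, in electronic energy: the two values count as about the same. With the second model of that solvent, the barrier, counted from the separated molecules, moves by 0.5 kcal/mol on the way from the gas phase into the SMD (solvation model based on density) continuum model of acetonitrile, at B3LYP-D3(BJ)/def2-SVP, in electronic energy: the two values count as about the same. Toluene is the other solvent. The barrier, counted from the separated molecules, moves by 0.1 kcal/mol on the way from the gas phase into a conductor-like polarizable continuum model of toluene, at B3LYP-D3(BJ)/def2-SVP, in electronic energy: the two values count as about the same. With its second model, the barrier, counted from the separated molecules, moves by 0.0 kcal/mol on the way from the gas phase into the SMD (solvation model based on density) continuum model of toluene, at B3LYP-D3(BJ)/def2-SVP, in electronic energy: the two values count as about the same.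

The step ends in `O=C(C(F)(F)F)[C@:4]12CCC[C@H:6]1[N:1]=[N:9][CH2:3]2`, where the two rings share C4 and C6. The step has a -33.0 kcal/mol reaction energy at ωB97M-V/def2-TZVP//B3LYP-D3(BJ)/def2-SVP in the gas phase, in electronic energy, between the minima at the two ends of the path. It also has a -25.1 kcal/mol reaction energy at B3LYP-D3(BJ)/def2-SVP in the gas phase, in electronic energy, between the minima at the two ends of the path. Its third figure is a -36.4 kcal/mol reaction energy at ωB97M-V/def2-TZVP//B3LYP-D3(BJ)/def2-SVP in the gas phase, in electronic energy, between the separate, relaxed molecules of the two sides. The blind forecast of -36.0 kcal/mol for the reaction energy in electronic energy between the separate, relaxed molecules of the two sides at ωB97M-V/def2-TZVP//B3LYP-D3(BJ)/def2-SVP in the gas phase was 0.4 kcal/mol too high, which counts as a hit.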